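`CC(=O)[C:4]1=[C:2](C)[C@@H:7]2CC[C@H:9]1[C:3]2=[O:5]>>CC(=O)[C:4]1=[CH:9]CC[CH:7]=[C:2]1C.[C-:3]#[O+:5]`

`C[C:4]1=[C:2](C)[C@@H:7]2CC[C@H:9]1[C:3]2=[O:5]>>C[C:4]1=[CH:9]CC[CH:7]=[C:2]1C.[C-:3]#[O+:5]`

The pair shown is made of two reactions of a single class: each time, from left to right as drawn, a cheletropic loss of carbon monoxide from a cyclic ketone to a diene.

The single change between the two structures is the group on C4: the acetyl member carries an acetyl group there, the methyl member a methyl group. On the left-hand side of each reaction stands one molecule, a bridged bicyclic ketone. On the right-hand side stand two molecules: a six-membered carbocycle with two ring double bonds, and carbon monoxide. In the ketone, the carbonyl carbon C3 bridges C7 and C9. C7-C3 and C9-C3 break in both members, and on the right-hand side C3 is bonded to O5 alone. C3-O5 is drawn double on the left and triple on the right, with a formal negative charge on C3 and a formal positive charge on O5. C2-C4, the ring double bond of the ketone, drops to a single bond. C7-C2 and C4-C9, single on the left, are the double bonds of the diene on the right. The varied group sits on C4 on each side, and so on an atom whose bonds change: C2-C4 and C4-C9 meet there. C4 is also next to C9, whose bond to C3 is gone. On the right-hand side, C4 is an inner carbon of the diene chain C9, C4, C2, C7.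

Both reaction energies are defined alike: the difference between the separate, relaxed molecules of the two sides, with the left-hand side subtracted; the structures of reactants and products were optimised once, at B3LYP-D3(BJ)/def2-SVP, and their harmonic frequencies come from that level too; what is compared throughout is the reaction energy at B3LYP-D3(BJ)/def2-SVP in the gas phase; lower means more negative or less positive, and a lower member is named only where the two differ by more than 1.0 kcal/mol; each free energy is that of ideal gases at 1 atm and 298.15 K; two product molecules have more free motion than the one reactant had, and only the free energy counts that gain of entropy.

The acetyl member's reaction energy in electronic energy amounts to 14.6 kcal/mol, the methyl member's to 12.9 kcal/mol; the methyl member's reaction energy is the lower of the two, by 1.7 kcal/mol.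

For the reaction energy in free energy the calculation returns -0.1 kcal/mol for the acetyl member and -1.2 kcal/mol for the methyl member: the methyl member is lower in reaction energy by 1.1 kcal/mol.

Subtracting the acetyl member's reaction energy from the methyl member's gives the energy of a formal exchange: the methyl member's reaction forwards, the acetyl member's backwards.

The step from electronic energy to free energy changes the reaction energy of the acetyl member by -14.7 kcal/mol and that of the methyl member by -14.1 kcal/mol; with its sign, the difference is -1.7 kcal/mol before and -1.1 kcal/mol after the change, 0.6 kcal/mol apart.

For this class the count runs over 320 pairs, which draw on 264 reactions: this change of the kind of energy shifts a reaction energy by 14.8 kcal/mol and the difference within a pair by 0.3 kcal/mol, median sizes; in eight pairs out of ten the difference changes by at most 0.7 kcal/mol; of 192 pairs with a lower member in electronic energy, that member is still the lower in free energy in 163, the other one in none, and the call is too close in 29; the pairs counted for the class include this pair.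

For a pair of the class that was not counted, no correction is applied: the difference in electronic energy is taken over in free energy, and eight times out of ten that misses by 0.7 kcal/mol or less; the lower member stays the lower in 163 of 192 pairs that can be ranked; a difference changes by 0.3 kcal/mol in the median, a reaction energy on its own shifts by 14.8 kcal/mol: at least twice as much; the accuracy of the harmonic treatment is not what these counts test.

The rule, applied to this pair, misses by 0.6 kcal/mol, within the 0.7 kcal/mol allowed; in electronic energy as in free energy, the lower reaction energy belongs to the methyl member.

How often such an estimate holds was counted on some computed cases of the class; for further cases it may hold less often.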